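Look at the board, where the step is drawn: `Cc1cn([C@@H]2C=C[C@H]([OH:6])CO2)c(=O)[nH]c1=O.Cn1cc[n+:1]([C:5](C)=O)c1.CC(=O)[O-:7]>>Cc1cn([C@@H]2C=C[C@H]([O:6][C:5](C)=O)CO2)c(=O)[nH]c1=O.CC(=O)[OH:7].Cn1cc[n:1]c1`

The change drawn is an acyl transfer from an acyl imidazolium ion to an alcohol, with a carboxylate taking the proton.

Read the left side with me. The substrate is a six-membered ring holding one ring oxygen and one carbon-carbon double bond, and a second ring hangs on it through nitrogen. Its hydroxyl is O6-H6. The acetyl methylimidazolium carries a positive charge on a five-membered ring, and its acetyl carbon C5 is bonded to the ring nitrogen N1. The acetate brings a negative charge, drawn on O7. Now the right side. You find the acetyl group on O6, then acetic acid, then neutral methylimidazole. What has to change? O6-C5 forms and C5-N1 breaks. O6-H6 breaks and H6-O7 forms.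

Suppose you had only these drawings. The forecaster was shown the drawings, the changing bonds, the method and what was asked, but no number. How high should the barrier be? The forecaster reasoned that the acetyl group was highly activated. It also reasoned that the loss of charge would drive the step strongly downhill. Both points should pull the barrier down. The forecaster expected the reactants to lie together as a tightly bound ion pair in the gas phase. It thought the alcohol would have to reorient and the ion pair would have to distort. The carbonyl should also lose conjugation as it pyramidalised. Those costs should push the barrier up.

And the proton? The forecaster reasoned that an alkoxide was more basic than acetate in isolation, and that H6 would stay on O6 early in the approach. O6 should gain oxonium character as it bonded to C5, and that should push H6 toward O7. The forecaster expected H6 near the midpoint between O6 and O7 in the transition state, with only a slight lean toward acetate. It expected H6-O7 to be slightly shorter than O6-H6.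

Now to the numbers. The neural network potential OrbMol v2 supplied both energies and geometries. The potential aims to copy ωB97M-V/def2-TZVPD. A small network taught on like steps at the potential's target DFT level adjusted the electronic energies and left the geometries unchanged. Barriers count from the path's first minimum, as gas-phase electronic energy; at the start of the path the molecules lie together as one complex.

What is the balance of the whole step? The computation yields a reaction energy of -18.4 kcal/mol from start to end of the path, with the products still together as one complex.

And how high is the climb? The computed answer is an 8.8 kcal/mol barrier. The blind forecast of 12.0 kcal/mol for the barrier turned out 3.2 kcal/mol too high. Only one starting conformer and arrangement of the partners was followed.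

Let us turn to the geometry. The Wiberg bond orders were computed with GFN2-xTB.

How close are O6 and C5? The computed saddle point shows O6-C5 measuring 1.95 Å at the transition state, with a bond order of 0.34 for O6-C5. The product shows an O6-C5 distance of 1.36 Å at the path's end.

What about the bond to the leaving ring? The reactant shows a C5-N1 length of 1.45 Å in the path's first minimum. The saddle point shows C5-N1 of length 1.50 Å in the transition state, with a bond order of 0.85 for C5-N1.

Now H6, beginning on the acetate side. The product has H6-O7 measuring 0.98 Å at the product end of the path. The saddle point has a bond order of 0.49 for H6-O7 at the transition state and an H6-O7 distance of 1.16 Å at the saddle point. The forecast of 1.20 Å for H6-O7 lay 0.04 Å too long.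

And on the hydroxyl side? The reactant has an O6-H6 distance of 0.99 Å at the path's reactant end. The saddle point has a bond order of 0.34 for O6-H6 in the transition structure and an O6-H6 distance of 1.26 Å in the transition structure. The guess of 1.23 Å for O6-H6 came out 0.03 Å too short. Electronic energies hold no zero-point energy, and a hydrogen moves in this step. A hydrogen bond that is not drawn joins a hydrogen on nitrogen of the substrate that stays on its atom to a carboxylate oxygen of the acetate (two bonds from O7) at the start and at the saddle point. The path ends with the imidazole off the carbon, and a shallow adduct in between cannot be ruled out at the reference level.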